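A: On first seeing `C=[C:1]([N:6]=O)/[C:4](C)=[N:3]/O` and `C=[C:1]=[C:4](C)[N:3](O)[N:6]=O`, the forecaster thought of a nitroso group walking along a short chain. N6 starts on the vinylic carbon C1 and ends on the oxime nitrogen N3.

B: What has to change, read off the drawings alone?

A: C1-N6 breaks and N3-N6 forms. C4-C1 rises to a double bond, which leaves C1 doubly bonded on both sides. C4-N3 drops to a single bond. The reacting atoms C1, C4, N3 and N6 form a ring of four atoms at the transition state.

B: How did the forecaster get from that ring to a barrier?

A: The forecaster reasoned that the lone pair on N3 could attack N6 directly. It reasoned that this route would spare the shift its orbital symmetry problem. The forecaster argued that a cost would remain for squeezing four centres into one ring and for pushing C1 toward a linear arrangement. It therefore expected a high barrier.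

B: And the look of the saddle point?

A: The forecaster thought that a weak nitrogen-nitrogen bond and a cumulated double bond would be a poor exchange for the carbon-nitrogen bond. From that it expected the transition state to be late. The forecaster pictured a compact four-centre geometry, and it guessed that the breaking bond would be long and the forming bond slightly shorter.

B: Then the geometry. Where does N6 begin, and where does it sit at the top?

A: The optimised structures have C1-N6 measuring 1.44 Å at the reactant end of the path. At the saddle point the calculation finds C1-N6 measuring 2.24 Å at the transition state. On that distance, the forecast of 2.05 Å for C1-N6 came out 0.19 Å too short.

B: And the other side of the ring?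

A: There the geometry shows N3-N6 measuring 2.07 Å. The forecast of 1.90 Å for N3-N6 came out 0.17 Å too short. For reference, the finished bond appears as N3-N6 measuring 1.31 Å at the product end of the path.

B: Is it a proper saddle point, and which bond carries the motion?

A: It has a single imaginary frequency of 206i cm-1. Within that mode, C1-N6 makes up 70% of the stretching of the two forming and breaking bonds in the imaginary mode, and N3-N6 makes up 30% of the stretching of the two forming and breaking bonds in the imaginary mode.

B: Now the height of it. By what convention?

A: Here energies are given in electronic energy at ωB97M-V/def2-TZVP//B3LYP-D3(BJ)/def2-SVP in the gas phase, unless something else is named, and a barrier is counted from the minimum at the reactant end of the path. The climb from `C=C(N=O)/C(C)=N/O` comes out as a 51.9 kcal/mol barrier in electronic energy above the minimum at the reactant end of the path at ωB97M-V/def2-TZVP//B3LYP-D3(BJ)/def2-SVP in the gas phase. In short, the blind forecast of 41.0 kcal/mol for the barrier in electronic energy above the minimum at the reactant end of the path at ωB97M-V/def2-TZVP//B3LYP-D3(BJ)/def2-SVP in the gas phase came out 10.9 kcal/mol too low.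

B: And across the whole step?

A: The two ends are separated by an 18.9 kcal/mol reaction energy in electronic energy between the minima at the two ends of the path at ωB97M-V/def2-TZVP//B3LYP-D3(BJ)/def2-SVP in the gas phase. As for the course between them, the path runs in one stage.

B: How far have the bonds come at the top?

A: A word on definitions: bond orders are Wiberg bond orders in the IAO basis and charges are IAO charges, at B3LYP-D3(BJ)/def2-SVP. The migrating nitrogen is tied to the chain by a C1-N6 bond order of 0.32 at the transition state and an N3-N6 bond order of 0.39. The backbone carries a C4-C1 bond order of 1.41 and a C4-N3 bond order of 1.27.

B: As progress?

A: C1-N6 stands at 73% of its change in bond order, while N3-N6 stands at 28% of its change in bond order. In the computed path along the path C1-N6 changes before N3-N6.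

B: And the average of the two?

A: On average the two forming and breaking bonds stand at 51% of their change in bond order at the transition state. Regarding the position of the saddle point, the blind forecast that the transition state would be late does not hold: this is a central transition state.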